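In `COC(=O)[CH:5]=[N+:7]=[N-:8]`, the carbon C5 carries one hydrogen and a methyl ester group, whose carbonyl carbon is bonded directly to C5. Next to C5 stands N7, with the formal positive charge of the diazo unit, and the terminal nitrogen N8 has the formal negative charge. The alkyne `C[C:4]#[C:3]Br` has two different ends: C3 carries a bromine atom and C4 carries a methyl group. The step as drawn is `COC(=O)[CH:5]=[N+:7]=[N-:8].C[C:4]#[C:3]Br>>COC(=O)[C@H:5]1[N:7]=[N:8][C:4](C)=[C:3]1Br`. As drawn, from left to right, this step is a 1,3-dipolar cycloaddition of a diazo compound to an alkyne. Two bonds form in this step. C5-C3 joins the ester-bearing carbon of the diazo compound to the bromine-bearing carbon of the alkyne, and N8-C4 joins the terminal nitrogen to the methyl-bearing carbon of the alkyne. C5-N7, drawn as a double bond in the diazo compound, drops to a single bond. The two alkyne carbons, joined by a triple bond in the reactant, are joined by a double bond in the product. N7 and N8 are drawn with a double bond on both sides of the equation. At the saddle point, the reacting atoms C5, N7, N8, C4 and C3 form a ring of five atoms. The product is a neutral five-membered ring of three carbons and two nitrogens, with no formal charges and with every atom of the two reactants retained. Its new stereocentre is C5, which bears the hydrogen and the ester group, drawn with one configuration.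

Both barriers are electronic energies in the gas phase, counted from the separated molecules, on geometries from B3LYP-D3(BJ)/def2-SVP. This step's barrier reads 24.2 kcal/mol at B3LYP/def2-SVP and 16.3 kcal/mol at B3LYP-D3(BJ)/def2-SVP, a move by -7.9 kcal/mol. Its class, 226 steps computed alike, has a median of -7.9 kcal/mol for that change, with eight of ten from -9.7 kcal/mol to -6.2 kcal/mol: this step lies inside that span. Add the class's median to a barrier at B3LYP/def2-SVP: in eight of ten or more of these steps the sum lay within 1.8 kcal/mol of the barrier at B3LYP-D3(BJ)/def2-SVP; on a next step of the class allow for as much. Held against this step: the sum, 16.3 kcal/mol, lies 0.0 kcal/mol from the barrier at B3LYP-D3(BJ)/def2-SVP, 16.3 kcal/mol: inside the allowance.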